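In `C[C:2](C)=[N+:5](CC#N)[B-:8](F)(F)[CH2:4][CH:7]=[CH2:3]>>C[C:2](C)([CH2:3][CH:7]=[CH2:4])[N:5](CC#N)[B:8](F)F`, one bond has to be made, C3-C2, and one has to be broken, C4-B8. As drawn, from left to right, this step is a transfer of the allyl group from boron to the imine carbon within the adduct of an allylborane with an imine, over a ring of six, giving an aminoborane. In the reactant, C2 carries two methyl groups and is drawn double to N5, which bears the cyanomethyl group and a formal positive charge. B8 bears two fluorines, the allyl chain through C4, and a formal negative charge. The chain runs from C4 through C7 to the terminal methylene C3. As drawn, C7-C4 rises to a double bond, C3-C7 drops to a single bond, and N5-C2 drops to a single bond. The product has no formal charge on N5 or B8.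

The saddle point and the minima on both sides were optimised at B3LYP-D3(BJ)/def2-SVP in the gas phase, and every other level in this discussion is a single point on those geometries. At the saddle point the reacting atoms form a ring of six atoms, a chair. How high does the barrier stand at each level? What does each change of level do to that number? And what reaction energy goes with the step at each level? The discussion concerns this one saddle point and these levels alone. What follows is electronic energy at B3LYP-D3(BJ)/def2-SVP in the gas phase, with each barrier counted from the reactant at its lowest located minimum, wherever nothing else is named.

The shifts come first, each counted from the geometry's own level. To begin, from B3LYP-D3(BJ)/def2-SVP to M06-2X/6-31G(d)//B3LYP-D3(BJ)/def2-SVP the barrier, counted from the reactant at its lowest located minimum, moves by 0.2 kcal/mol: the two values count as about the same; both barriers are in electronic energy in the gas phase. Next, from B3LYP-D3(BJ)/def2-SVP to PBE0-D3(BJ)/def2-TZVP//B3LYP-D3(BJ)/def2-SVP the barrier, counted from the reactant at its lowest located minimum, moves by 0.5 kcal/mol: the two values count as about the same; both barriers are in electronic energy in the gas phase. The following single point has a shift of its own: from B3LYP-D3(BJ)/def2-SVP to ωB97M-V/def2-TZVP//B3LYP-D3(BJ)/def2-SVP the barrier, counted from the reactant at its lowest located minimum, rises by 3.3 kcal/mol; both barriers are in electronic energy in the gas phase. Two of the levels carry one functional on two basis sets, and they close the series. For the first of this pair, from B3LYP-D3(BJ)/def2-SVP to ωB97X-D/def2-SVP//B3LYP-D3(BJ)/def2-SVP the barrier, counted from the reactant at its lowest located minimum, rises by 1.8 kcal/mol; both barriers are in electronic energy in the gas phase. For the second, from B3LYP-D3(BJ)/def2-SVP to ωB97X-D/def2-TZVP//B3LYP-D3(BJ)/def2-SVP the barrier, counted from the reactant at its lowest located minimum, rises by 3.7 kcal/mol; both barriers are in electronic energy in the gas phase.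

The barriers themselves stand in the same order of levels: the barrier in electronic energy above the reactant at its lowest located minimum in the gas phase, always with the saddle point and the minima on both sides as optimised at B3LYP-D3(BJ)/def2-SVP, comes to 8.3 kcal/mol at B3LYP-D3(BJ)/def2-SVP, 8.5 kcal/mol at M06-2X/6-31G(d), 7.8 kcal/mol at PBE0-D3(BJ)/def2-TZVP, 11.6 kcal/mol at ωB97M-V/def2-TZVP, 10.1 kcal/mol at ωB97X-D/def2-SVP and 12.0 kcal/mol at ωB97X-D/def2-TZVP.

Now the reaction energies, again in that order. Reading the drawing from left to right, the calculation assigns the step a -16.2 kcal/mol reaction energy in electronic energy between the reactant and the product, each at its lowest located minimum at B3LYP-D3(BJ)/def2-SVP in the gas phase. The first two single points give a -20.0 kcal/mol reaction energy in electronic energy between the reactant and the product, each at its lowest located minimum at M06-2X/6-31G(d)//B3LYP-D3(BJ)/def2-SVP in the gas phase and a -17.0 kcal/mol reaction energy in electronic energy between the reactant and the product, each at its lowest located minimum at PBE0-D3(BJ)/def2-TZVP//B3LYP-D3(BJ)/def2-SVP in the gas phase. Next stand a -18.0 kcal/mol reaction energy in electronic energy between the reactant and the product, each at its lowest located minimum at ωB97M-V/def2-TZVP//B3LYP-D3(BJ)/def2-SVP in the gas phase and a -18.6 kcal/mol reaction energy in electronic energy between the reactant and the product, each at its lowest located minimum at ωB97X-D/def2-SVP//B3LYP-D3(BJ)/def2-SVP in the gas phase. The series closes with a -18.0 kcal/mol reaction energy in electronic energy between the reactant and the product, each at its lowest located minimum at ωB97X-D/def2-TZVP//B3LYP-D3(BJ)/def2-SVP in the gas phase.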